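`[OH:7][CH3:9].[H]/[N:6]=[C:4](\C)C(C)N`

Six atoms, H7, O7, C9, H9, N6 and C4, make up the ring in which the bonds change at the saddle point of `[OH:7][CH3:9].[H]/[N:6]=[C:4](\C)C(C)N>>[O:7]=[CH2:9].CC(N)[CH:4](C)[NH2:6]`.

On the left stand a molecule with a single carbon, C9, bonded to O7, and a partner whose C4 carries a double bond to N6. H7 leaves O7 and ends on C4, while H9 leaves C9 and ends on N6. C4-H7 forms, N6-H9 forms, O7-H7 breaks and C9-H9 breaks. C9-O7 rises to a double bond, and C4-N6 drops to a single bond. The methyl group on C4 and the neighbouring carbon, with its amino group and its methyl group, are drawn unchanged on both sides.

Where do the structures of this step come from? The saddle point and the minima on both sides were optimised at B3LYP-D3(BJ)/def2-SVP in the gas phase, and that is the geometry's own level. Every other level here is a single point on those geometries.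

Several questions stand open. How high is the barrier at the geometry's own level? What do the other two levels give for this saddle point? What reaction energy does each level give? How far does each barrier stand from the first figure?

What follows is electronic energy at B3LYP-D3(BJ)/def2-SVP in the gas phase wherever nothing else is named, with each barrier counted from the separated molecules. The calculation finds a barrier of 37.0 kcal/mol in electronic energy above the separated molecules at B3LYP-D3(BJ)/def2-SVP in the gas phase for this ring of six atoms.

Next in line by name is the level with the same basis set and the dispersion term left out. For this saddle point it gives a barrier of 42.3 kcal/mol in electronic energy above the separated molecules at B3LYP/def2-SVP//B3LYP-D3(BJ)/def2-SVP in the gas phase.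

The remaining level has another functional and another basis set. There the saddle point comes out with a barrier of 49.4 kcal/mol in electronic energy above the separated molecules at M06-2X/def2-TZVP//B3LYP-D3(BJ)/def2-SVP in the gas phase.

Now the two sides of the reaction, with the molecules on the left set against those on the right. The geometry's own level yields a -0.3 kcal/mol reaction energy in electronic energy between the separate, relaxed molecules of the two sides at B3LYP-D3(BJ)/def2-SVP in the gas phase. Next in the same order stands a 0.8 kcal/mol reaction energy in electronic energy between the separate, relaxed molecules of the two sides at B3LYP/def2-SVP//B3LYP-D3(BJ)/def2-SVP in the gas phase, and the remaining level yields a 2.1 kcal/mol reaction energy in electronic energy between the separate, relaxed molecules of the two sides at M06-2X/def2-TZVP//B3LYP-D3(BJ)/def2-SVP in the gas phase.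

How far does each level stand from the geometry's own? The dispersion term comes first. At B3LYP-D3(BJ)/def2-SVP, in electronic energy, the D3(BJ) dispersion term lowers the barrier, counted from the separated molecules, by 5.3 kcal/mol. The remaining comparison spans a new functional and a new basis set at once. Going from B3LYP-D3(BJ)/def2-SVP to M06-2X/def2-TZVP//B3LYP-D3(BJ)/def2-SVP, in electronic energy in the gas phase, raises the barrier, counted from the separated molecules, by 12.4 kcal/mol.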